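In the reaction `C(OC(C(OC1C2(OC(=O)C=1c1c(cc(cc1C)C)C)CCCC2)=O)=O)[C:6]#[CH:8].C1CCC([N:4]=[N+:3]=[N-:9])CC1>>C1CC2(OC(C(c3c(C)cc(cc3C)C)=C2OC(C(OC[c:6]2[cH:8][n:9][n:3][n:4]2C2CCCCC2)=O)=O)=O)CC1`, the alkyne carbon C8 carries a single hydrogen, and C6 carries a methylene group whose oxygen opens a chain of two adjacent carbonyl groups. Beyond those carbonyl groups lies a five-membered lactone ring with a trimethylphenyl group and a spiro-fused cyclopentane ring. On the azide, N4 carries the cyclohexyl ring, N3 is the central nitrogen with the formal positive charge, and N9 is the terminal nitrogen with the formal negative charge. Two bonds form, C8-N9 and C6-N4. In the product, N4 with its cyclohexyl ring is bonded to C6 with its methylene group, and C8 keeps its hydrogen. The product holds a new five-membered triazole ring.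

This is a cycloaddition of an azide to a terminal alkyne that gives the 1,5-triazole. The neural network potential OrbMol v2 provided energies and geometries. The potential mimics ωB97M-V/def2-TZVPD. Energies and geometries both include a correction from a small network taught on like steps at the potential's target DFT level.

How far apart are the atoms of each new bond at the transition state, and has one new bond come further than the other? C8-N9 in the transition state, 2.12 Å, and C6-N4, 2.12 Å, are about the same. The product has C8-N9 of length 1.35 Å at the product end of the path and C6-N4 measuring 1.35 Å at the end of the path. How much bonding do the two contacts carry, and what is the state of the bonds within the alkyne and azide units? Throughout, GFN2-xTB gave charges and Wiberg bond orders. The saddle point has C8-N9 with a bond order of 0.30 at the saddle point and C6-N4 with a bond order of 0.26. Within the two units, the calculation finds C8-C6 with a bond order of 2.57, N4-N3 with a bond order of 1.48 and N3-N9 with a bond order of 2.06.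

How high is the step, and where does it end? For the energies, numbers mean gas-phase electronic energy, measured from the complex of both partners. This step has a barrier that comes to 22.2 kcal/mol. For the formation of the triazole product, the computation gives a -72.6 kcal/mol reaction energy between the two end minima. The barrier is counted from one arrangement and conformer of the partners, and a lower one is not ruled out.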